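`O=c1o[cH:8][c:2](C(F)(F)F)[cH:9][cH:7]1.C[C:1]#[C:3]Br>>C[C:1]1=[C:3](Br)[C@@H:7]2C(=O)O[C@H:8]1[C:2](C(F)(F)F)=[CH:9]2`

`O=c1o[cH:8][c:2](C(F)(F)F)[cH:9][cH:7]1.C[C:1]#[C:3]C(F)(F)F>>C[C:1]1=[C:3](C(F)(F)F)[C@@H:7]2C(=O)O[C@H:8]1[C:2](C(F)(F)F)=[CH:9]2`

The two reactions drawn here belong to one class: read from left to right, each is a Diels-Alder reaction of a 2-pyrone with an alkyne.

The bromo member and the trifluoromethyl member start from one and the same pyrone: a six-membered ring of five carbons and one oxygen, with a carbonyl carbon beside the ring oxygen. Going round from that oxygen on its other side, the ring runs through C8, C2, C9 and C7, and C7 is bonded to the carbonyl carbon. C8, C9 and C7 each carry a hydrogen, and C2 carries a trifluoromethyl group in both reactions. The partner in each case is an alkyne with a methyl group on C1 and a triple bond between C1 and C3.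

In both reactions two bonds form, C7-C3 and C8-C1, and none breaks as drawn. C7 and C8 are the two ends of the diene in the pyrone. C7-C9 drops to a single bond, C2-C8 drops to a single bond, C9-C2 rises to a double bond, and C3-C1 drops to a double bond.

The one group that differs sits on C3: a bromine atom in the bromo member, a trifluoromethyl group in the trifluoromethyl member. C3 is an alkyne carbon and one of the atoms that takes a new bond. Each product is a bridged bicyclic lactone with C7 and C8 as bridgeheads, joined by three two-atom bridges: the carbonyl carbon with the ring oxygen, C9 with C2, and C3 with C1.

A barrier means, for both members, the height above the separated molecules; all barriers here are electronic energies in the gas phase; a gap is called only where it is larger than 1.0 kcal/mol; no structure is optimised anew for either level: the geometries are those of B3LYP-D3(BJ)/def2-SVP.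

The barriers at B3LYP/def2-SVP are 29.6 kcal/mol for the bromo member and 27.4 kcal/mol for the trifluoromethyl member; the trifluoromethyl member's is the lower by 2.2 kcal/mol.

For the bromo member the barrier at B3LYP-D3(BJ)/def2-SVP is 18.9 kcal/mol, for the trifluoromethyl member it is 16.7 kcal/mol; the trifluoromethyl member's is the lower by 2.2 kcal/mol.

The barriers move by -10.7 kcal/mol for the bromo member and by -10.7 kcal/mol for the trifluoromethyl member between B3LYP/def2-SVP and B3LYP-D3(BJ)/def2-SVP; the gap, the trifluoromethyl member's barrier less the bromo member's, stays at -2.2 kcal/mol: no move, to the tenth.

For the 533 pairs counted in this class, which 315 reactions make up, by size, the median move is 9.3 kcal/mol for a barrier and 0.9 kcal/mol for a gap, and eight gaps of ten move by 2.0 kcal/mol or less; among the 329 pairs with a called gap at B3LYP/def2-SVP the order is the same at B3LYP-D3(BJ)/def2-SVP for 238, the other way round for 6 and too close to call for 85; this pair is one of those counted.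

As for a further pair of this class, the gap at B3LYP/def2-SVP carries over to B3LYP-D3(BJ)/def2-SVP as it is, within 2.0 kcal/mol in eight cases of ten; a single barrier is another matter: its median move, 9.3 kcal/mol, is at least twice the gap's, 0.9 kcal/mol; how true either level is lies outside these numbers.

This pair's own move of the gap, 0.0 kcal/mol, lies within the 2.0 kcal/mol of eight in ten; the pair's order holds: the trifluoromethyl member has the lower barrier at B3LYP/def2-SVP and at B3LYP-D3(BJ)/def2-SVP.

How often such an estimate holds was counted on some computed cases of the class; for further cases it may hold less often.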